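Student: How close can someone get to the barrier and the transition state of this addition from the drawn structures alone?

Let us take one case. The forecaster could see the two reactants, `C[C:3](C)=[CH2:9]` and `C[N:1](N)[C:2](=O)O`, the single product `C[C:3](C)([CH2:9][C:2](=O)O)[N:1](C)N`, and the bonds that change. It could see no energy, no length and no bond order from the calculation. Read off the drawings, C2-C9 forms, N1-C3 forms and N1-C2 breaks, while C3-C9 drops to a single bond. The reacting atoms N1, C2, C9 and C3 make a ring of four atoms at the transition state.

The forecaster reasoned that a four-centre addition of this kind has poor orbital overlap. It expected the barrier to be very high on that ground. The forecaster thought that the conjugation between N1 and the carboxyl carbon C2 would be given up, and that this would add to the cost. It expected some help from the two methyl groups on C3, which should steady a positive charge there. The forecaster judged C2 to be electrophilic and N1 to be made a stronger nucleophile by its amino neighbour. It expected these effects to bring only limited relief. For the geometry, the forecaster pictured C2 as bound in part to both N1 and C9. It expected C2-C9 to be fairly advanced and N1-C2 to be clearly stretched. The forecaster concluded that the saddle point would resemble neither side strongly, and it guessed a central position.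

The energies are electronic energies at B3LYP-D3/TZVP in the gas phase, each side as the set optimised it, each molecule on its own: the energies and the saddle point come from the RGD1 data set, which assigned the saddle point to this reaction with a trained classifier and reports no path followed from it at a DFT level. Ours are the bond orders (Wiberg, IAO basis) and the IAO charges, at B3LYP-D3(BJ)/def2-SVP on the set's geometries.

Begin with the geometry of the four-membered ring. For the new carbon-carbon contact the optimised saddle point has a C2-C9 distance of 1.83 Å at the transition state. The forecast of 1.85 Å for C2-C9 came out 0.02 Å too long, which counts as a hit. The bond that breaks comes next, and here the structure shows an N1-C2 distance of 1.61 Å. On that bond: the forecast of 1.75 Å for N1-C2 came out 0.14 Å too long, which counts as a hit. The third side of the ring is the nitrogen contact to C3, with an N1-C3 distance of 2.15 Å.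

How far has each bond come in bond order? Among the two forming bonds, C2-C9 has made 58% of its change in bond order, and N1-C3 has made 34% of its change in bond order. For the breaking bond, N1-C2 has made 34% of its change in bond order. The double bond of the alkene stands at a bond order of 1.25 for C3-C9. Over the set, on average the three forming and breaking bonds stand at 42% of their change in bond order. As to where the saddle point sits between the two sides: the blind forecast that the transition state would be central holds: this is a central transition state.

Now the energies. The product side comes out with a -5.9 kcal/mol reaction energy. For the way back the calculation has a 59.2 kcal/mol reverse barrier above the product. In the forward direction the climb amounts to a barrier of 53.3 kcal/mol above the separate reactants. The blind forecast of 70.0 kcal/mol for the barrier came out 16.7 kcal/mol too high.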